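On the left of `C[S@:7](=[O:8])[CH2:2][CH2:4]c1ccccn1>>C[S:7][OH:8].c1ccc([CH:4]=[CH2:2])nc1`, a sulfinyl group stands on the methylene carbon C2, and a pyridine ring stands on the neighbouring methylene carbon C4, attached through the ring carbon next to the ring nitrogen. The step drawn here, read from left to right, is a sulfoxide syn elimination. The reactant `C[S@:7](=[O:8])[CH2:2][CH2:4]c1ccccn1` is one molecule in which the two-carbon link C2-C4 joins the sulfur S7 to the ring. S7, a stereocentre as drawn, carries a methyl group and the oxygen O8. C4 carries two hydrogens, and H4 is the one that moves. The product side holds two molecules. One is `[CH2:2]=[CH:4]c1ccccn1`, a vinylpyridine, with C2 as the terminal carbon of the vinyl group and C4 as the carbon attached to the ring. The other is `C[S:7][OH:8]`, a sulfenic acid, which contains S7, O8 and H4. One new bond stands on the product side: H4-O8 joins the hydrogen taken from C4 to the oxygen on sulfur. Two bonds are gone: H4-C4 and C2-S7. C4-C2, single in the reactant, rises to a double bond in the vinyl group. The sulfur-oxygen bond is drawn double on the left and single on the right. S7 bears no stereo mark in the product. The class is one in which one molecule becomes two; energies, geometries and harmonic frequencies alike come from B3LYP-D3(BJ)/def2-SVP, gas phase; both reaction energies are taken between the separate, relaxed molecules of the two sides, the reactant side's energy being taken off the product side's. In electronic energy the reaction energy is 11.0 kcal/mol, with zero-point energy 8.2 kcal/mol: this step's correction comes to -2.8 kcal/mol. Zero-point energy is what vibrations hold even at absolute zero; two molecules made from one have fewer vibrations together than the one had. Leaving the class aside and counting all 8,144 computed steps in which one molecule becomes two, none larger than 24 non-hydrogen atoms, the median correction is -3.8 kcal/mol, four in five from -5.0 kcal/mol to -2.4 kcal/mol; without a class to go by, the estimate is the electronic reaction energy less 3.8 kcal/mol, give or take 1.4 kcal/mol. Among 93 counted steps of this class the median correction is -2.9 kcal/mol; -3.2 kcal/mol to -2.5 kcal/mol holds four in five; this step lies inside that range. The class's rule gives a further step's reaction energy with zero-point energy as its electronic reaction energy less 2.9 kcal/mol, give or take 0.4 kcal/mol, that range's farthest reach from its median; neither margin says how accurate a reaction energy is at this level: each measures the spread of the correction. This step by the coarser rule: 7.2 kcal/mol, against 8.2 kcal/mol from the calculation, a gap of 1.0 kcal/mol, inside that rule's margin of 1.4 kcal/mol. The class's rule on this step: 11.0 kcal/mol less 2.9 kcal/mol gives 8.1 kcal/mol, 0.1 kcal/mol from the computed 8.2 kcal/mol, inside the class's margin of 0.4 kcal/mol; the nearer estimate is the class's. Oxidised sulfur needs a larger basis than def2-SVP. With the geometries unchanged, a better level, ωB97M-V/def2-TZVP, gives this step an electronic reaction energy of +18.7 kcal/mol.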